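On seeing the two ketenes, the forecaster thought that the two new bonds would differ sharply in character. As drawn, from left to right, this step is a [2+2] cycloaddition of two ketenes to a 4-alkylidene beta-lactone (the diketene type). Partner A is `C[C:2](C)=[C:9]=O`, which bears C2 and C9, and partner B is `CCC(C)=[C:3]=[O:5]`, which bears C3 and O5. In partner A, C2 carries two methyl groups and is doubly bonded to C9, which bears a terminal oxygen. In partner B, C3 carries O5 by a double bond and is doubly bonded to a carbon bearing one methyl and one ethyl group. As drawn, C2-C3 forms and C9-O5 forms, while C2-C9 drops to a single bond and C3-O5 drops to a single bond. The drawn product contains a four-membered ring. C3 keeps a double bond to the carbon bearing the methyl and ethyl groups, outside the ring, and C9 keeps its terminal oxygen as a carbonyl group.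

The forecaster reasoned that C2, as a nucleophilic terminal carbon, would attack the electrophilic central carbon C3. It reasoned that this carbon-carbon bond would drive the event and should be advanced at the transition state. The forecaster judged O5 a weak nucleophile, and it expected C9-O5 to close only after charge had built up. C9-O5 should therefore remain long at the transition state, and C2-C3 should be the shorter contact. The forecaster pictured a concerted but strongly asynchronous transition state with zwitterionic character. The alkyl groups on C2 and on the carbon next to C3 should make the approach harder and C3 less electrophilic, which should raise the barrier. The forecaster thought that the two methyl groups on C2 would compensate in part. The forecaster argued that the union of two molecules into one would add an entropic penalty to the free energy of activation. With one bond advanced and the other only beginning, the forecaster judged that the transition state would be central.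

For what comes now, the level is ωB97M-V/def2-TZVP//B3LYP-D3(BJ)/def2-SVP in the gas phase and the energies are given in free energy (low modes after Grimme, 1 M), unless something else is named; a barrier is counted from the separated molecules. By bond order is meant the Wiberg bond order in the IAO basis, by charge the IAO charge, at B3LYP-D3(BJ)/def2-SVP. The saddle point linking the two sides has a single imaginary frequency of 406i cm-1. C2-C3 makes up 66% of the stretching of the two forming bonds in the imaginary mode, and C9-O5 makes up 34% of the stretching of the two forming bonds in the imaginary mode. The optimised structure has C2-C3 at 1.86 Å at the transition state; the forecast of 2.05 Å for C2-C3 is 0.19 Å longer than the calculated value. On the oxygen side, the same structure shows C9-O5 at 2.35 Å; the forecast of 2.40 Å for C9-O5 is 0.05 Å longer than the calculated value and counts as a hit. The path ends with C2-C3 at 1.52 Å at the product end of the path and C9-O5 at 1.38 Å.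

Bond orders measure how far each bond has come. The bond order of C2-C3 at the transition state, 0.52, is larger than that of C9-O5, 0.12. C2-C3 has covered 53% of the way to its product bond order at the transition state, and C9-O5 has covered 12% of the way to its product bond order. On average the two forming bonds stand at 33% of their change in bond order. Of the ketene double bonds, the calculation records a bond order of 1.26 for C2-C9 and a bond order of 1.50 for C3-O5. Now the place of this structure along the path. The blind forecast that the transition state would be central does not hold: this is an early transition state. Along the path the bonds change in one stage, and along the path C2-C3 changes before C9-O5.

Between the partners, partner A has given up 0.39 e of charge at the transition state, and partner B has taken up 0.39 e of charge at the transition state. The gap from the HOMO of partner A to the LUMO of partner B at B3LYP-D3(BJ)/def2-SVP, 5.1 eV, and the gap from the HOMO of partner B to the LUMO of partner A at B3LYP-D3(BJ)/def2-SVP, 5.1 eV, are about the same. For the whole step the calculation gives a reaction energy of -21.3 kcal/mol in free energy (low modes after Grimme, 1 M) between the separate, relaxed molecules of the two sides at ωB97M-V/def2-TZVP//B3LYP-D3(BJ)/def2-SVP in the gas phase. The energy of the saddle point can be split by partner. The 13.1 kcal/mol of electronic energy to distort partner A, the 27.3 kcal/mol of electronic energy to distort partner B and the electronic interaction energy of -19.5 kcal/mol between them add up to the barrier of 20.9 kcal/mol in electronic energy above the separated molecules at B3LYP-D3(BJ)/def2-SVP in the gas phase. The electronic distortion energy of partner B at B3LYP-D3(BJ)/def2-SVP in the gas phase, 27.3 kcal/mol, is larger than that of partner A, 13.1 kcal/mol. In free energy the step faces a 35.1 kcal/mol barrier in free energy (low modes after Grimme, 1 M) above the separated molecules at ωB97M-V/def2-TZVP//B3LYP-D3(BJ)/def2-SVP in the gas phase. The blind forecast of 29.0 kcal/mol for the barrier in free energy (low modes after Grimme, 1 M) above the separated molecules at ωB97M-V/def2-TZVP//B3LYP-D3(BJ)/def2-SVP in the gas phase lies 6.1 kcal/mol under the calculated value.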